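The forecaster saw the open chain `C/[CH:8]=[C:6](O)\[C:4](N)=[CH:9]/O`, the ring `C[CH:8]1[CH:9](O)[C:4](N)=[C:6]1O`, the bonds that change, and the level and medium of the calculation. It saw no energy, no length and no bond order.

What do the drawn structures say? The four carbons C8, C6, C4 and C9 stand in a row. C8 carries a methyl group, C6 and C9 each carry a hydroxyl group, and C4 carries an amino group. C9-C8 forms between the two ends of the row, so a ring of four carbons closes. C6-C8 drops to a single bond, C4-C9 drops to a single bond, and C6-C4 rises to a double bond.

Where on the path would the transition state lie? The forecaster reasoned that a four-membered ring should cost energy against the open conjugated chain. The closure was expected to be uphill. From that the forecaster inferred that the transition state should look like the ring and should come late on the path.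

How long would the new bond be at that point? The forecaster thought that a late transition state should already have its two ends close to each other. It expected the groups on both ends to stretch that distance a little.

How high would the barrier be? The forecaster held that the closure of such a chain should carry a barrier of its own on top of the uphill energy. It expected the hydroxyl group on C9 to take something off that barrier by turning outward as the ends approach, but that premise was mistaken: the group is drawn cis to C6, which fixes it in the inward position.

Now the geometry of the calculation. The saddle point shows C9-C8 at 2.28 Å at the transition state, and the reacting atoms there form a ring of four. In the finished ring the calculation gives C9-C8 at 1.59 Å at the product end of the path.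

How far have the bonds changed at the saddle point? On the meaning of the terms, charges are IAO charges and bond orders are Wiberg bond orders in the IAO basis, at B3LYP-D3(BJ)/def2-SVP. The calculation gives a C9-C8 bond order of 0.50 at the transition state, and C9-C8 has covered 50% of the way to its product bond order. The three bonds of the old chain show a C6-C8 bond order of 1.27, a C6-C4 bond order of 1.43 and a C4-C9 bond order of 1.22. As for the course of the changes, along the path the bonds change in one stage.

What happens to the charges on the two ends? The calculation gives a charge of -0.23 e on C8 at the reactant end of the path and a charge of 0.04 e on C9. At the saddle point it gives a charge of -0.19 e on C8 at the transition state and a charge of 0.07 e on C9.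

Now the energies: energies are given in electronic energy at ωB97M-V/def2-TZVP//B3LYP-D3(BJ)/def2-SVP in the gas phase, unless something else is named, and a barrier is counted from the minimum at the reactant end of the path. For the closure the calculation gives a barrier of 52.0 kcal/mol in electronic energy above the minimum at the reactant end of the path at ωB97M-V/def2-TZVP//B3LYP-D3(BJ)/def2-SVP in the gas phase. For the ring against the chain it gives a reaction energy of 6.9 kcal/mol in electronic energy between the minima at the two ends of the path at ωB97M-V/def2-TZVP//B3LYP-D3(BJ)/def2-SVP in the gas phase.

The verdicts come item by item. On the new bond, the blind forecast of 2.18 Å for C9-C8 at the transition state came out 0.10 Å too short, which counts as a hit. On the place of the saddle point along the path, the blind forecast that the transition state would be late does not hold: the transition state is central. On the height of the climb, the blind forecast of 38.0 kcal/mol for the barrier in electronic energy above the minimum at the reactant end of the path at ωB97M-V/def2-TZVP//B3LYP-D3(BJ)/def2-SVP in the gas phase came out 14.0 kcal/mol too low.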